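Which bonds form and which break? `C=[N:9]/C=[C:6]1/C[C:7]1(C)[CH3:10]>>C=[NH+:9]/C=[C-:6]\C[C:7](C)=[CH2:10]` is the first reaction. Its N9-H10 bond forms, and its C7-C6 and C10-H10 bonds break. The atom H10 leaves carbon C10 and ends on nitrogen N9. In the same step C7-C10 rises to a double bond. The reactant is built from seven carbon atoms and one nitrogen. N9 is an imine nitrogen: it has a double bond to a terminal methylene carbon on one side and a single bond to a methine carbon on the other. That methine carbon is joined by a double bond to C6, and C6 is a corner of a three-membered carbon ring. The other corners of the ring are an unlabelled methylene carbon and C7. C7 carries two methyl groups, and C10 is one of them, so H10 starts as a methyl hydrogen. Three atoms stand between C10 and N9 along the chain as drawn: C7, C6 and the methine carbon.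

Once C7-C6 breaks, the ring is gone and the product is an open chain. At one end N9 now carries the former H10 and a formal positive charge, and the terminal methylene carbon is still double-bonded to it. C6 keeps its double bond to the methine carbon and its single bond to the former ring methylene, and it bears a formal negative charge. At the other end C7 carries the remaining methyl group and a double bond to C10, which has become a methylene end.

`C[CH:2](N[C:8](N)=[O:3])[N:13]=O>>C[CH:2]1N[C:8]1(N)[O:3][N:13]=O` is the second reaction. Its C2-C8 and N13-O3 bonds form, and its C2-N13 bond breaks. In the same step C8-O3 drops to a single bond. The reactant has three carbon atoms, three nitrogens and two oxygens. C2 is a methine carbon with a methyl group, a nitroso group attached through N13, and a urea nitrogen that links it to C8. C8 is the carbon of a urea unit: it has a double bond to O3, an amino group and that linking nitrogen. At the transition state the reacting atoms form a ring of four atoms. In the product, C2, C8 and the linking nitrogen make a three-membered ring. O3 is now singly bonded to C8 and to N13, and N13 keeps its double bond to the unlabelled oxygen. The nitroso group has thus passed from carbon C2 to oxygen O3, and C8 carries the amino group, O3 and its two ring bonds.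

The two drawings run opposite ways in their rings: the first reaction ends with its three-membered ring gone, and the second ends with a three-membered ring that was absent at the start. The first product carries a pair of formal charges, and the second product carries none. The hydrogens of the first reactant all sit on carbon: on the two methylene carbons, the methine carbon and the two methyl groups. In the second reactant they sit on the methyl group, on the methine carbon and on two nitrogens. Read across the two drawings, one or more of the bonds that form or break in the first reaction end at a hydrogen atom, in the second reaction none does; both start from one molecule and end as one; the two are paired because their electronic barriers lie within 5.0 kcal/mol, their heavy atoms within three, they share no molecule and are not of one class.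

Each reactant as drawn is neutral, and the calculation takes each reaction as drawn, from the reactant through a saddle point to the product. All barriers here stand at ωB97M-V/def2-TZVP on geometries from B3LYP-D3(BJ)/def2-SVP in the gas phase; each barrier is counted from the minimum at the reactant end of the path. A frequency calculation at B3LYP-D3(BJ)/def2-SVP gives the zero-point and thermal terms; the temperature is 298.15 K. The first reaction's barrier in kcal/mol: electronic energy 77.8; with zero-point energy 73.5; enthalpy 73.3; free energy (harmonic, 1 atm) 73.8; free energy (low modes after Grimme, 1 M) 73.9. For the second reaction, in kcal/mol: 74.3 in electronic energy, 72.3 with zero-point energy, 71.8 as an enthalpy, 74.3 as a free energy (harmonic, 1 atm), 73.3 as a free energy (low modes after Grimme, 1 M). A move of the standard state from 1 atm to 1 M changes neither free-energy barrier: one species goes in and one saddle point comes out in each reaction. What is left of the last step once the standard state is set aside, +0.1 in the first reaction and -1.0 kcal/mol in the second, is the low modes' treatment after Grimme.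

The first reaction's barrier is the higher by 3.5 kcal/mol in electronic energy; in free energy (low modes after Grimme, 1 M) no more than 1.0 kcal/mol lies between the two. Zero-point energy gives -2.3, the step to enthalpy +0.3, the step to free energy -2.0 and the last step +1.1 kcal/mol to the first reaction's barrier less the second's: in sum -2.9 kcal/mol, from +3.5 kcal/mol in electronic energy to +0.6 kcal/mol in free energy (low modes after Grimme, 1 M); a plus raises the first reaction's barrier against the second's. The largest of the four parts is that of zero-point energy; that step leads in 74 of every 100 pairs of this kind (a hydrogen at the changing bonds in one reaction alone; both from one molecule to one) chosen as this one is, computed alike, in which one step leads at all; the parts of zero-point energy and of the last step have opposite signs. Zero-point energy shifts the first reaction's barrier by -4.3 and the second reaction's by -2.0 kcal/mol; the lower of the two steps is the first reaction's.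

The bond C10-H10, which breaks, sits in the methyl group that C7 carries on the ring. The drawings show eleven bonds to hydrogen at the start of the first reaction and seven at the start of the second. The first reaction has eleven modes above 2,500 cm-1 in the reactant and ten at the saddle point; the second has seven and seven; in both the first count equals the number of bonds to hydrogen atoms; in the first reaction one bond to hydrogen breaks, C10-H10, and one such mode is missing at the saddle point; in the second reaction none breaks and none is missing. Of the two zero-point steps the modes above 2,500 cm-1 give -4.5 in the first reaction and -0.3 kcal/mol in the second, the lower in the first reaction; all other modes together give +0.2 in the first and -1.7 kcal/mol in the second. As in 79 of 100 pairs of this kind, the reaction with a hydrogen among the atoms whose bonds form or break has the lower zero-point step; this share is counted over all pairs of the kind, and asks only which zero-point step is the lower. The modes above 2,500 cm-1 are the stretches of the bonds to hydrogen; in the first reaction the hydrogen whose bond breaks has no such stretch at the saddle point, and that stretch's zero-point energy comes off the barrier; of the gap of 4.2 kcal/mol that the modes above 2,500 cm-1 put between the two zero-point steps, all other modes together close 1.9 kcal/mol again.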